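What did the forecaster have to go on? Two drawn structures, the list of bonds that change, and the question asked; of the calculation itself it saw nothing. The reaction is `C=[C:3]=[N:4]C.C[NH:9]C>>[CH2-]/[C:3](=[N:4]\C)[NH+:9](C)C`. To fix the names: partner A is `C=[C:3]=[N:4]C`, which bears C3 and N4, and partner B is `C[NH:9]C`, which bears N9. Read off the drawing, N9 carries one hydrogen and two methyl groups, and C3 stands in the middle of a cumulated chain, with a methylene end on one side and N4 with its methyl group on the other. The bond N9-C3 forms. The hydrogen stays on N9, so the product is drawn with a positive formal charge on N9 and a negative one on the methylene end.

What would one have to know in order to name a barrier from this alone? The forecaster reasoned that the methyl-bearing N4 pushes electron density back into the cumulene. It argued that the methylene end has no substituent that could steady a developing negative charge. In the forecaster's view the decisive feature was a charge-separated product with no surrounding medium to help it. From that the forecaster concluded that the transition state should lie toward the product side of the path, with charge transfer already developed there. The new bond was expected to look like a stretched single bond at that point, and the barrier was expected to come out accordingly.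

The first thing to ask is where the saddle point sits in terms of geometry. The calculation gives N9-C3 measuring 1.87 Å at the transition state, against N9-C3 measuring 1.54 Å at the product end of the path. It is a proper saddle point, with a single imaginary frequency of 282i cm-1, and the path runs in one stage.

A distance says nothing by itself about how much bond there is, and a second measure is needed. A word on terms: by bond order is meant the Wiberg bond order in the IAO basis, by charge the IAO charge, at B3LYP-D3(BJ)/def2-SVP. The calculation finds N9-C3 with a bond order of 0.47 at the transition state, and beside it N4-C3 with a bond order of 1.71. Counted as progress, N9-C3 stands at 57% of its change in bond order.

How much charge has crossed between the two molecules at that point? According to the calculation, partner B has given up 0.38 e of charge at the transition state. On the attacking atom itself the calculation puts -0.39 e on N9 at the reactant end of the path and then -0.19 e on N9 at the transition state.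

Now the energies, and with them a convention: what follows is electronic energy at ωB97M-V/def2-TZVP on geometries from B3LYP-D3(BJ)/def2-SVP in the gas phase wherever nothing else is named, with each barrier counted from the complex of the two partners. The climb comes out of the calculation as an 18.1 kcal/mol barrier in electronic energy above the complex of the two partners at ωB97M-V/def2-TZVP//B3LYP-D3(BJ)/def2-SVP in the gas phase. For the far side of the path the calculation gives a reaction energy of 9.0 kcal/mol in electronic energy between the minima at the two ends of the path at ωB97M-V/def2-TZVP//B3LYP-D3(BJ)/def2-SVP in the gas phase.

Which of the two molecules pays for reaching the saddle point? Here the calculation takes the barrier apart: the 24.7 kcal/mol of electronic energy to distort partner A, the 1.2 kcal/mol of electronic energy to distort partner B and the electronic interaction energy of -15.0 kcal/mol between them add up to the barrier of 10.9 kcal/mol in electronic energy above the separated molecules at B3LYP-D3(BJ)/def2-SVP in the gas phase.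

That leaves the three items on which the forecaster committed itself, taken one at a time. On the height of the barrier: the blind forecast of 27.0 kcal/mol for the barrier in electronic energy above the complex of the two partners at ωB97M-V/def2-TZVP//B3LYP-D3(BJ)/def2-SVP in the gas phase came out 8.9 kcal/mol too high. On the place of the transition state along the path: the blind forecast that the transition state would be late does not hold: this is a central transition state. On the length of the new bond: the blind forecast of 1.75 Å for N9-C3 at the transition state came out 0.12 Å too short, which counts as a hit.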